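Which bonds have to be made, and which given up? In `C[C@@H:4](O)C[C:1](N)=[O:3]` the bond C4-C1 forms and the bond O3-H4 forms, while C4-H4 breaks. C1-O3, drawn double in the reactant, drops to a single bond. The product is `C[C@@:4]1(O)C[C@@:1]1(N)[OH:3]`. C4 and C1 are already joined through a methylene carbon, so the new carbon-carbon bond closes a ring of three carbons in the product. At the saddle point the reacting atoms C4, C1, O3 and H4 themselves form a ring of four atoms.

What has to be fixed before any energy can be quoted? A convention. Here energies are given in electronic energy at B3LYP-D3(BJ)/def2-SVP in the gas phase, unless something else is named, and a barrier is counted from the minimum at the reactant end of the path. That level is also the one at which the saddle point and the minima on both sides of it were optimised. Every other level is a single point on those geometries.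

How high is the climb at the geometry's own level? The calculation gives an 85.5 kcal/mol barrier in electronic energy above the minimum at the reactant end of the path at B3LYP-D3(BJ)/def2-SVP in the gas phase.

A sceptic asks next what remains of this number when the level changes. What does the same functional give once its dispersion term is left out? What does a different functional with a different basis set give? For the first question the calculation gives an 85.6 kcal/mol barrier in electronic energy above the minimum at the reactant end of the path at B3LYP/def2-SVP//B3LYP-D3(BJ)/def2-SVP in the gas phase. For the second it gives an 84.5 kcal/mol barrier in electronic energy above the minimum at the reactant end of the path at ωB97M-V/def2-TZVP//B3LYP-D3(BJ)/def2-SVP in the gas phase.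

And where does the path end, counted between its two minima? At the geometry's own level the calculation gives a reaction energy of 39.8 kcal/mol in electronic energy between the minima at the two ends of the path at B3LYP-D3(BJ)/def2-SVP in the gas phase. The functional taken by itself gives a reaction energy of 40.1 kcal/mol in electronic energy between the minima at the two ends of the path at B3LYP/def2-SVP//B3LYP-D3(BJ)/def2-SVP in the gas phase. The other functional gives a reaction energy of 36.7 kcal/mol in electronic energy between the minima at the two ends of the path at ωB97M-V/def2-TZVP//B3LYP-D3(BJ)/def2-SVP in the gas phase.

What is left to ask is the size of each shift in the barrier against the geometry's own level, taken in the same order of levels. According to the calculation, going from B3LYP-D3(BJ)/def2-SVP to B3LYP/def2-SVP//B3LYP-D3(BJ)/def2-SVP, in electronic energy in the gas phase, moves the barrier, counted from the minimum at the reactant end of the path, by 0.1 kcal/mol, which counts as about the same. Likewise, going from B3LYP-D3(BJ)/def2-SVP to ωB97M-V/def2-TZVP//B3LYP-D3(BJ)/def2-SVP, in electronic energy in the gas phase, moves the barrier, counted from the minimum at the reactant end of the path, by 0.9 kcal/mol, which counts as about the same.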